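How high is the barrier of `CC(C)(C)[C:2]1=[CH:1]C[CH:5]=[CH:8]1.FC(F)[CH:9]=[O:3]>>CC(C)(C)[C:2]1=[CH:8][C@@H:5]2C[C@H:1]1[O:3][C@@H:9]2C(F)F`, and how far does that number differ from level to level?

Let us start with the bonds. Two bonds form, C5-C9 and C1-O3. In the same step the carbon-oxygen double bond C9-O3 drops to a single bond, C2-C1 and C5-C8 each drop to a single bond, and C8-C2 rises to a double bond. Now look at the partners. The five-membered ring of `CC(C)(C)[C:2]1=[CH:1]C[CH:5]=[CH:8]1` has C1 and C5 as the two ends of its diene and C2 and C8 as the inner carbons, with a tert-butyl group on C2. The methylene carbon between C1 and C5 stays in place and ends up as a one-carbon bridge. In `[O:3]=[CH:9]C(F)F`, C9 carries the difluoromethyl group and O3 is the oxygen. C5 takes C9, and C1 takes O3.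

As drawn, from left to right, this step is a hetero-Diels-Alder reaction of a diene with a heterodienophile.

The saddle point and the minima on both sides were optimised at B3LYP-D3(BJ)/def2-SVP, and every other level here is a single point on those geometries. At the saddle point the reacting atoms form a ring of six atoms, and the transition state is endo, with difluoromethyl as the reference group. What does that saddle point cost, then, and what do the single points make of the same structures?

Unless something else is named, barriers are counted from the separated molecules and given in electronic energy, in the gas phase, at B3LYP-D3(BJ)/def2-SVP. The geometry's own level gives a 7.5 kcal/mol barrier at B3LYP-D3(BJ)/def2-SVP in the gas phase, in electronic energy, above the separated molecules. The first single point yields a 12.4 kcal/mol barrier at B3LYP-D3(BJ)/def2-TZVP//B3LYP-D3(BJ)/def2-SVP in the gas phase, in electronic energy, above the separated molecules. Next comes an 11.4 kcal/mol barrier at M06-2X/6-311+G(d,p)//B3LYP-D3(BJ)/def2-SVP in the gas phase, in electronic energy, above the separated molecules. The remaining single point puts the saddle point at a 13.2 kcal/mol barrier at M06-2X/def2-TZVP//B3LYP-D3(BJ)/def2-SVP in the gas phase, in electronic energy, above the separated molecules.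

What about the far end of the path? The step ends in `CC(C)(C)C1=C[C@@H]2C[C@H]1O[C@@H]2C(F)F`, and the geometry's own level assigns it a reaction energy of -19.4 kcal/mol at B3LYP-D3(BJ)/def2-SVP in the gas phase, in electronic energy, between the separate, relaxed molecules of the two sides. The first single point yields a reaction energy of -12.0 kcal/mol at B3LYP-D3(BJ)/def2-TZVP//B3LYP-D3(BJ)/def2-SVP in the gas phase, in electronic energy, between the separate, relaxed molecules of the two sides. Next comes a reaction energy of -21.4 kcal/mol at M06-2X/6-311+G(d,p)//B3LYP-D3(BJ)/def2-SVP in the gas phase, in electronic energy, between the separate, relaxed molecules of the two sides. The remaining single point arrives at a reaction energy of -19.9 kcal/mol at M06-2X/def2-TZVP//B3LYP-D3(BJ)/def2-SVP in the gas phase, in electronic energy, between the separate, relaxed molecules of the two sides.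

Now back to your question: how large is the gap between each barrier and the one at the geometry's own level? Taking the single points in the same order, with B3LYP-D3(BJ)/def2-SVP as the reference, B3LYP-D3(BJ)/def2-TZVP//B3LYP-D3(BJ)/def2-SVP gives a barrier, counted from the separated molecules, that is 4.9 kcal/mol higher, in electronic energy in the gas phase. For the next one, with B3LYP-D3(BJ)/def2-SVP as the reference, M06-2X/6-311+G(d,p)//B3LYP-D3(BJ)/def2-SVP gives a barrier, counted from the separated molecules, that is 3.9 kcal/mol higher, in electronic energy in the gas phase. And for the remaining one, with B3LYP-D3(BJ)/def2-SVP as the reference, M06-2X/def2-TZVP//B3LYP-D3(BJ)/def2-SVP gives a barrier, counted from the separated molecules, that is 5.7 kcal/mol higher, in electronic energy in the gas phase.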